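`CO[C:6]1=[N:1][C@H:4](OC(C)(C)C)[CH2:7]1`

Reading the drawing: a methoxy group on C6, a tert-butoxy group on C4, and both of these carbons in one ring: `CO[C:6]1=[N:1][C@H:4](OC(C)(C)C)[CH2:7]1>>CO[C:6](/[N:1]=[CH:4]/OC(C)(C)C)=[CH2:7]`.

The step drawn here, read from left to right, is a four-electron ring opening of a 1-azetine.

Notes on the reactant. The ring has four atoms, read round as C6, N1, C4, C7. C6 is double-bonded to N1 and carries the methoxy group through its oxygen, so this carbon has three neighbours: that oxygen, N1 and C7. N1 carries no hydrogen and no substituent; its two neighbours are C6 and C4. C4 is the one stereocentre drawn: it bears a hydrogen and the tert-butoxy group, attached through oxygen, and its ring neighbours are N1 and C7. C7 is a plain methylene with two hydrogens, bonded to C4 and C6 and with no bond to N1. The two oxygen substituents therefore stand on the two ring carbons that flank N1. No atom carries a formal charge on either side of the arrow.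

One molecule goes in and one comes out, with the same atoms, and no hydrogen changes its carbon. Neither oxygen substituent has a bond that changes: the methoxy and tert-butoxy groups stand as drawn on both sides. In the step C7-C4 breaks, and that is the only connection lost; no new connection between atoms appears. The other three changes are in bond order: C7-C6 rises to a double bond, N1-C4 rises to a double bond, and C6-N1 drops to a single bond. The product has no ring: C7 is now a terminal methylene on C6, and C4, a stereocentre no longer, bears its hydrogen and tert-butoxy group at the other end of the chain, past N1.

B3LYP-D3(BJ)/def2-SVP for energies, geometries and harmonic frequencies alike, an ideal gas at 298.15 K and 1 atm; in this class one molecule passes through the saddle point, and barriers count from the reactant at its lowest located minimum. A Gibbs free energy of activation adds to the electronic barrier the changes in zero-point energy, thermal enthalpy and, times minus the temperature, entropy. This reaction's barrier: 23.6 kcal/mol in electronic energy, 22.5 kcal/mol in free energy; the correction is -1.1 kcal/mol. Four in five of 329 counted reactions of the class show a correction from -2.4 kcal/mol to -1.1 kcal/mol, median -1.6 kcal/mol; here it lies at the upper end of that range. Taking 1.6 kcal/mol off the electronic barrier of each of these reactions gave the one in free energy to within 0.8 kcal/mol in at least four cases in five: the margin to keep. For this reaction the median correction gives 22.0 kcal/mol, the computed barrier 22.5 kcal/mol: a gap of 0.5 kcal/mol, inside the margin.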